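The reactant `N[C@@H:1]1[NH:7][C:2](=O)O[CH2:8]1` is a five-membered ring. C1 carries an exocyclic amino group and is bonded within the ring to N7 and to the methylene carbon C8. N7 bears one hydrogen and is joined to the carbonyl carbon C2. C2 is attached to the ring oxygen, and that oxygen is attached to C8. The products are `[H]/[N:7]=[CH:1]\N` and `O=[C:2]1O[CH2:8]1`. Reading one side against the other, two ring bonds are given up: C1-C8 breaks and N7-C2 breaks. One bond is made: C8-C2 forms, which closes a three-membered ring of C2, C8 and the oxygen between them. In the other fragment C1-N7 rises to a double bond, while the amino group stays on C1. At the saddle point the reacting atoms C1, N7, C2 and C8 form a ring of four atoms.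

The saddle point and the minima on both sides were optimised at B3LYP-D3(BJ)/def2-SVP; each further level is a single point on those structures. How high is the barrier for exchanging these bonds within one step? How many kilocalories per mole does the number move when the level is changed? A convention comes before any energy: unless something else is named, an energy here is an electronic energy at B3LYP-D3(BJ)/def2-SVP in the gas phase, and a barrier is counted from the minimum at the reactant end of the path. For the climb from the ring to the saddle point the calculation gives a barrier in electronic energy above the minimum at the reactant end of the path at B3LYP-D3(BJ)/def2-SVP in the gas phase that comes to 88.1 kcal/mol. On the same structures the calculation then gives a barrier in electronic energy above the minimum at the reactant end of the path at M06-2X/def2-TZVP//B3LYP-D3(BJ)/def2-SVP in the gas phase that comes to 91.7 kcal/mol. The third level yields a barrier in electronic energy above the minimum at the reactant end of the path at ωB97M-V/def2-TZVP//B3LYP-D3(BJ)/def2-SVP in the gas phase that comes to 92.7 kcal/mol.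

The energy of the two fragments relative to the ring is the next question. At the geometry's own level the calculation gives a reaction energy in electronic energy between the minima at the two ends of the path at B3LYP-D3(BJ)/def2-SVP in the gas phase that comes to 51.4 kcal/mol. The second level gives a reaction energy in electronic energy between the minima at the two ends of the path at M06-2X/def2-TZVP//B3LYP-D3(BJ)/def2-SVP in the gas phase that comes to 51.4 kcal/mol. The third gives a reaction energy in electronic energy between the minima at the two ends of the path at ωB97M-V/def2-TZVP//B3LYP-D3(BJ)/def2-SVP in the gas phase that comes to 51.5 kcal/mol.

The shifts of the barrier come in the same order of levels. According to the calculation, set against B3LYP-D3(BJ)/def2-SVP, M06-2X/def2-TZVP//B3LYP-D3(BJ)/def2-SVP raises the barrier, counted from the minimum at the reactant end of the path, by 3.6 kcal/mol, both in electronic energy in the gas phase. Likewise, set against B3LYP-D3(BJ)/def2-SVP, ωB97M-V/def2-TZVP//B3LYP-D3(BJ)/def2-SVP raises the barrier, counted from the minimum at the reactant end of the path, by 4.6 kcal/mol, both in electronic energy in the gas phase.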